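In `CC(=O)[N:2]=[S@:7](c1ccc([N+](=O)[O-])cc1)[CH2:4][CH:1]=[CH2:9]>>CC(=O)[N:2]([CH2:9][CH:1]=[CH2:4])[S:7]c1ccc([N+](=O)[O-])cc1`, the bond C9-N2 has to be made and the bond C4-S7 has to be broken. The step drawn here, read from left to right, is a [2,3] rearrangement of an allyl sulfilimine to an N-allyl sulfenamide. The reactant is a sulfilimine built on a stereogenic sulfur, S7, drawn with a defined configuration. S7 carries three groups: a para-nitrophenyl ring, the allyl chain through its methylene carbon C4, and the nitrogen N2, joined to sulfur by a drawn double bond. N2 also bears an acetyl group, attached through its carbonyl carbon. Along the allyl chain, C4 is singly bonded to the methine carbon C1, and C1 is doubly bonded to the terminal methylene carbon C9. The product is a sulfenamide, in which N2 has three partners: the acetyl carbonyl carbon, S7 and the methylene carbon C9. S7 has two partners on this side, N2 and the aryl ring, and the drawing of the product gives it no stereo mark. The link between nitrogen and sulfur is drawn single here. The new bond C9-N2 joins the nitrogen to the carbon that is the terminal alkene end in the reactant, and the bond C4-S7 is lost from the carbon at the opposite end of the chain. C1-C4 rises to a double bond, and C4 is the terminal methylene carbon of the product's allyl group. C9-C1 drops to a single bond. All energies are electronic energies in the gas phase; by reaction energy is meant the difference between the reactant and the product, each at its lowest located minimum; one set of geometries, optimised at B3LYP-D3(BJ)/def2-SVP, serves both levels. This step's reaction energy reads -31.5 kcal/mol at B3LYP-D3(BJ)/def2-SVP and -24.9 kcal/mol at ωB97M-V/def2-TZVP: the reaction energy shifts by +6.6 kcal/mol. For this class (70 counted steps), the median shift is +6.8 kcal/mol, with eight of ten between +5.8 kcal/mol and +8.2 kcal/mol; among those counted, this step lies inside that span. For a further step in this class, add 6.8 kcal/mol to the value at B3LYP-D3(BJ)/def2-SVP, and the result estimates that step's reaction energy at ωB97M-V/def2-TZVP, allowing 1.4 kcal/mol, that span's farthest reach from its median; it is the shift's spread that the margin measures: how near either level comes to the true value is another matter. Worked on this step, -31.5 kcal/mol plus 6.8 kcal/mol makes -24.7 kcal/mol; the value computed at ωB97M-V/def2-TZVP is -24.9 kcal/mol, 0.2 kcal/mol away, inside the margin; without the median shift the two values lie 6.6 kcal/mol apart.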